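In the reaction `[Cl:7][C:6][Cl:1].CC(C)(c1c(F)c(F)c(F)c(F)c1F)[C:3]#[CH:5]>>CC(C)(c1c(F)c(F)c(F)c(F)c1F)[C:3]1=[CH:5][C@:6]1([Cl:7])[Cl:1]`, the bonds to be made are C6-C5 and C6-C3, and the drawn structures show none that breaks. As drawn, from left to right, this step is an addition of a singlet carbene to an alkyne (a cyclopropene forms). One partner is `[Cl:7][C:6][Cl:1]`, a single carbon, C6, that carries two chlorine atoms, Cl7 and Cl1, and nothing else. As drawn, this carbon has two bonds, no hydrogen and no formal charge. Cl7-C6 and C6-Cl1 are drawn as single bonds on both sides of the arrow, and both chlorines remain on C6. The other partner is `[CH:5]#[C:3]C(C)(C)c1c(F)c(F)c(F)c(F)c1F`, a terminal alkyne whose triple bond joins C3 and C5. C5 is the terminal carbon and bears one hydrogen. C3 bears the whole substituent: a quaternary carbon with two methyl groups and an aromatic ring of six carbons, with fluorine on each of the five ring positions open to it. No drawn bond of this substituent changes. The two ends of the alkyne therefore carry different groups, a hydrogen on C5 and a carbon substituent on C3, and C6 has to bond to both of them. C6 is a partner in both new bonds, C3 and C5 in one each. The product `CC(C)([C:3]1=[CH:5][C:6]1([Cl:7])[Cl:1])c1c(F)c(F)c(F)c(F)c1F` holds every atom of both partners. C6-C5 and C6-C3 close a ring of three carbons, and C5-C3, the triple bond of the alkyne, is now the double bond of that ring. C6 now bears two chlorines and two ring bonds.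
On geometries from B3LYP-D3(BJ)/def2-SVP throughout: electronic energies in the gas phase, with barriers from the complex of the two partners. From the separated molecules this step's barrier at B3LYP-D3(BJ)/def2-SVP reads -4.7 kcal/mol: the minus sign means that the saddle point lies below them; they first bind to a complex 7.9 kcal/mol below them, and from that complex the barriers here are counted. Keep basis-set superposition in mind: with a double-zeta basis, partners that sit close use each other's basis functions, so the complex and the saddle point both come out a few kcal/mol too low relative to the separated molecules. From B3LYP-D3(BJ)/def2-SVP to ωB97M-V/def2-TZVP this step's barrier goes from 3.2 kcal/mol to 6.7 kcal/mol: by +3.5 kcal/mol. That move has a median of +3.5 kcal/mol in its class (111 steps computed alike) and runs from +2.4 kcal/mol to +5.5 kcal/mol in eight of ten: this step lies inside that span. The barrier at B3LYP-D3(BJ)/def2-SVP with the class's median added came within 2.0 kcal/mol of the barrier at ωB97M-V/def2-TZVP in eight of ten or more of these steps: allow for as much on a next step of the class. On this step itself 3.2 kcal/mol with the median added gives 6.7 kcal/mol, 0.0 kcal/mol from the 6.7 kcal/mol at ωB97M-V/def2-TZVP: within that allowance; taken as it is, the barrier at B3LYP-D3(BJ)/def2-SVP misses that at ωB97M-V/def2-TZVP by 3.5 kcal/mol; this step is one of the 111 steps counted.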